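Question: in the step `CC(C)[C:5]#[N+:9][CH-:4]/[CH:8]=[N:7]/C>>CC(C)[c:5]1[n:7](C)[cH:8][cH:4][n:9]1`, what sits at the reacting atoms, and which bonds change between them?

The step drawn here, read from left to right, is a ring closure of a C-imidoyl nitrile ylide to an imidazole.

An isopropyl group sits on C5, the carbon of the triple bond C5-N9. N9 carries the formal positive charge and is also bonded to C4, a carbon with one hydrogen and the formal negative charge. C4 is joined to C8, a carbon with one hydrogen and a double bond to N7, and N7 bears a methyl group. The new bond C5-N7 joins the two ends of this open chain and closes a five-membered ring of C5, N7, C8, C4 and N9. In a Kekulé form of the product, C4-C8 rises to a double bond, C8-N7 drops to a single bond and C5-N9 drops to a double bond. Both formal charges are gone from the drawn imidazole.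

Every structure stays as optimised in the gas phase; a solvent model changes the energy alone; barriers are heights above the reactant at its lowest located minimum; barriers are told in electronic energy, at B3LYP-D3(BJ)/def2-SVP. For this step the calculation gives a barrier of 1.9 kcal/mol in the gas phase and of 2.4 kcal/mol in a conductor-like polarizable continuum model of toluene; that makes a shift of +0.5 kcal/mol. Taking the 77 counted steps of the class together, this change of medium moves the barrier by +0.5 kcal/mol in the median; +0.2 kcal/mol to +0.7 kcal/mol covers eight of ten steps; this step is one of the counted; it lies within that span. When a further step of the class is taken up, add 0.5 kcal/mol to its barrier in the gas phase to estimate the one in the conductor-like model of toluene, plus or minus 0.3 kcal/mol, the farthest that the span runs from its median; that margin is on the change of medium alone; more than half of the median shift is margin here (0.3 kcal/mol of 0.5 kcal/mol): the direction carries to a further step, the size much less so. For the step at hand, 1.9 kcal/mol plus 0.5 kcal/mol gives 2.4 kcal/mol, the very value computed in the conductor-like model of toluene, to the tenth; with nothing added the gap would be 0.5 kcal/mol.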